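`FC(F)(F)[N+:3]([BH3-:1])=[CH2:8]>>FC(F)(F)[N:3]([BH2:1])[CH3:8]`

`COc1ccc([N+:3]([BH3-:1])=[CH2:8])cc1>>COc1ccc([N:3]([BH2:1])[CH3:8])cc1`

Read from left to right, both reactions drawn here are of one class: each is a hydride shift from boron to carbon in the Lewis adduct of a borane and an imine.

Same in both: the reacting core. Each reactant has boron B1 joined to nitrogen N3, and N3 joined by a double bond to carbon C8, a methylene end. B1 carries three hydrogens, one of them the named H1. As drawn, B1 has the formal minus charge and N3 the formal plus. In the same step, the H1-C8 bond forms, the B1-H1 bond breaks, and C8-N3 drops to a single bond. B1-N3 is drawn single on both sides.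

The one changed group is the third substituent on N3. It sits directly on that atom, so it is next to both B1 and C8, and none of its own bonds form or break. In the trifluoromethyl member it is a carbon with three fluorines. In the 4-methoxyphenyl member it is a six-membered benzene ring joined to N3 through one ring carbon, with the methoxy group further off, on the ring carbon opposite.

Each product has no formal charges: N3 has three single bonds, to B1, to C8, now a methyl group, and to the varied group. B1 has two hydrogens.

The two barriers have the same kind of zero: the reactant at its lowest located minimum; electronic energy and the gas phase apply to every barrier here; both levels use one set of geometries, optimised at B3LYP-D3(BJ)/def2-SVP; a gap is called only where it is larger than 1.0 kcal/mol.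

The trifluoromethyl member comes to a barrier of 21.4 kcal/mol at M06-2X/def2-TZVP, the 4-methoxyphenyl member to one of 27.5 kcal/mol; the trifluoromethyl member's is the lower by 6.1 kcal/mol.

At ωB97M-V/def2-TZVP, the trifluoromethyl member has a barrier of 20.6 kcal/mol and the 4-methoxyphenyl member one of 27.5 kcal/mol; between the two lies a gap of 6.9 kcal/mol, the trifluoromethyl member being the lower.

The change from M06-2X/def2-TZVP to ωB97M-V/def2-TZVP moves the trifluoromethyl member's barrier by -0.8 kcal/mol and the 4-methoxyphenyl member's by 0.0 kcal/mol; with its sign, as the 4-methoxyphenyl member's barrier less the trifluoromethyl member's, the gap reads +6.1 kcal/mol and then +6.9 kcal/mol: a move of 0.8 kcal/mol.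

Among 130 counted pairs that 95 reactions of the class form, a barrier's move has a median size of 0.4 kcal/mol, a gap's move one of 0.4 kcal/mol, and eight of ten gaps move by no more than 0.7 kcal/mol; among the 78 pairs with a called gap at M06-2X/def2-TZVP the order is the same at ωB97M-V/def2-TZVP for 74, the other way round for none and too close to call for 4; this pair is one of those counted.

When a further pair of the class is taken up, the gap at M06-2X/def2-TZVP carries over to ωB97M-V/def2-TZVP as it is, within 0.7 kcal/mol in eight cases of ten; a barrier's own median move, 0.4 kcal/mol, does not exceed a gap's 0.4 kcal/mol; these numbers leave aside how near either level comes to the truth.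

Worked on this pair: a move of 0.8 kcal/mol, beyond the allowance of 0.7 kcal/mol; and the order stands: the lower barrier is the trifluoromethyl member's at M06-2X/def2-TZVP and at ωB97M-V/def2-TZVP.

How often such an estimate holds was counted on some computed cases of the class; for further cases it may hold less often.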